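Where between reactants and product does the transition state of this step lie? The step as drawn: `[F:3][C:6][Cl:7].C[SiH:9](C)c1ccc(F)cc1>>C[Si:9](C)(c1ccc(F)cc1)[C@H:6]([F:3])[Cl:7]`. As drawn, from left to right, this step is an insertion of a singlet carbene into the Si-H bond of a hydrosilane. Partner A is `[F:3][C:6][Cl:7]`, which bears F3, C6 and Cl7, and partner B is `C[SiH:9](C)c1ccc(F)cc1`, which bears H9 and Si9.

Start with the drawing. C6 carries F3 and Cl7 and nothing else. Si9 carries two methyl groups, a phenyl ring with fluorine para to silicon, and H9. In the product, C6 holds F3, Cl7, the former H9 and Si9, and silicon keeps its methyl groups and its ring. Two bonds form, C6-Si9 and C6-H9, and one breaks, Si9-H9. Both new bonds end on C6, the atom bearing the two halogens. Three questions are open. How long are these three bonds at the saddle point? Which partner gives electrons? What does it cost to bend each partner into shape?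

Geometry comes next. The optimised saddle point has 2.32 Å for C6-Si9 and 1.71 Å for C6-H9 and 1.56 Å for Si9-H9 at the transition state. The reference for the breaking bond is Si9-H9 at 1.50 Å at the reactant end of the path. The references for the new bonds are C6-Si9 at 1.93 Å at the product end of the path and C6-H9 at 1.10 Å.

Lengths alone leave the bonding open. Bond orders are Wiberg bond orders in the IAO basis and charges are IAO charges, at B3LYP-D3(BJ)/def2-SVP. What do the two new bonds look like at the saddle point? The bond order of C6-Si9 at the transition state, 0.33, and that of C6-H9, 0.33, are about the same, and the breaking bond has a bond order of 0.59 for Si9-H9 at the transition state. How far has each bond come? C6-Si9 stands at 39% of its change in bond order. C6-H9 stands at 34% of its change in bond order, and Si9-H9 stands at 35% of its change in bond order. For the hydrogen moving between silicon and carbon, at the transition state, Si9-H9 and C6-H9 are about equally far along. The three forming and breaking bonds have made 36% of their change in bond order on average at the transition state, and the transition state is early. The path runs in one stage.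

On to the flow of electrons: partner B has given up 0.20 e of charge at the transition state, and partner A has taken up 0.20 e of charge at the transition state.

Energies enter here, and here the level is ωB97M-V/def2-TZVP//B3LYP-D3(BJ)/def2-SVP in the gas phase, energies are told in enthalpy and a barrier is measured from the complex of the two partners, save where something else is named. For the frontier orbitals, the gap from the HOMO of partner A to the LUMO of partner B at B3LYP-D3(BJ)/def2-SVP, 7.0 eV, is larger than the gap from the HOMO of partner B to the LUMO of partner A at B3LYP-D3(BJ)/def2-SVP, 3.8 eV. What does the bending cost? The electronic distortion energy of partner B at B3LYP-D3(BJ)/def2-SVP in the gas phase, 4.8 kcal/mol, is larger than that of partner A, 0.5 kcal/mol. Set against that cost stands an electronic interaction energy of -4.0 kcal/mol between the two distorted partners at the transition state at B3LYP-D3(BJ)/def2-SVP in the gas phase.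

How high is the climb? The calculation gives a 5.6 kcal/mol barrier above the complex of the two partners, in enthalpy at ωB97M-V/def2-TZVP//B3LYP-D3(BJ)/def2-SVP in the gas phase.

Where does the step end? The path closes with a -66.5 kcal/mol reaction energy between the minima at the two ends of the path, in enthalpy at ωB97M-V/def2-TZVP//B3LYP-D3(BJ)/def2-SVP in the gas phase.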